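The bonds that have to be made and broken are read from the labelled reaction `CC[N+:2](=[CH2:7])[O-:5].c1cc(C[C:3]#[CH:9])co1>>CC[N:2]1[CH2:7][CH:9]=[C:3](Cc2ccoc2)[O:5]1`. As drawn, from left to right, this step is a 1,3-dipolar cycloaddition of a nitrone to an alkyne. On the left stand two molecules. The first is a nitrone: its nitrogen N2 carries an ethyl group, a double bond to the methylene carbon C7 and a single bond to O5, with a formal positive charge on N2 and a formal negative charge on O5. The second is a terminal alkyne: C9 bears one hydrogen, and C3, joined to C9 by the triple bond, bears a methylene group that links it to position three of a furan ring. On the right stands one neutral molecule, built on a five-membered ring that runs N2, C7, C9, C3, O5 and back to N2. Two bonds form. C7-C9 joins the methylene carbon of the nitrone to the hydrogen-bearing end of the alkyne, and O5-C3 joins the oxygen to the alkyne carbon that carries the furan-bearing methylene group. C7-N2 drops to a single bond, and C9-C3 drops to a double bond. No bond breaks outright in the drawing. A reaction energy is the difference between the separate, relaxed molecules of the two sides; one set of geometries, optimised at B3LYP-D3(BJ)/def2-SVP, serves both levels; the energies are electronic, in the gas phase. This step's reaction energy reads -45.0 kcal/mol at B3LYP/def2-SVP and -52.6 kcal/mol at B3LYP-D3(BJ)/def2-SVP: the reaction energy shifts by -7.6 kcal/mol. For this class (416 counted steps), the median shift is -6.9 kcal/mol, with eight of ten between -8.7 kcal/mol and -5.4 kcal/mol; among those counted, this step lies inside that span. With a further step of this class in hand, take 6.9 kcal/mol off its reaction energy at B3LYP/def2-SVP to estimate the one at B3LYP-D3(BJ)/def2-SVP, with a margin of 1.8 kcal/mol (how far that span reaches from its median); such a margin covers the move from one level to the other and says nothing of the error left at the second. Applied to this step, the rule turns -45.0 kcal/mol into -51.9 kcal/mol (less 6.9 kcal/mol), where B3LYP-D3(BJ)/def2-SVP gives -52.6 kcal/mol, a gap of 0.7 kcal/mol, inside the margin.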